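`[CH:7]#[N+:4][NH-:6].Clc1cccc([C:2]#[N:5])c1`

C7-N5 and N6-C2 are the two bonds you have to make here, and you can find both in the reaction as drawn: `[CH:7]#[N+:4][NH-:6].Clc1cccc([C:2]#[N:5])c1>>Clc1cccc(-[c:2]2[nH:6][n:4][cH:7][n:5]2)c1`. As drawn, from left to right, this step is a 1,3-dipolar cycloaddition of a nitrile imine to a cyano group. What do you have to break? Nothing comes apart: every atom keeps the neighbours it has on the left. C7-N4 and N5-C2, each drawn triple on the left, stand on the right as bonds of the new ring. Who are the partners? `[CH:7]#[N+:4][NH-:6]` is a chain of three atoms: C7 carries one hydrogen and its triple bond to N4, N4 carries the formal positive charge, and N6, bonded to N4, carries one hydrogen and the formal negative charge. `[N:5]#[C:2]c1cccc(Cl)c1` is a benzene ring with a chlorine atom and a cyano group in meta positions; that cyano group is C2 and N5. What is new in `Clc1cccc(-[c:2]2[n:5][cH:7][n:4][nH:6]2)c1`? It has a neutral five-membered ring of C2, N6, N4, C7 and N5, with the chlorophenyl ring on C2, a hydrogen on N6 and a hydrogen on C7, and with N4 and N5 bearing only their two ring bonds. Barriers from the separated molecules, in electronic energy, in the gas phase, on geometries optimised at B3LYP-D3(BJ)/def2-SVP. The barrier of this step: 10.7 kcal/mol at B3LYP/def2-SVP; 6.0 kcal/mol at B3LYP-D3(BJ)/def2-SVP; the move, -4.7 kcal/mol. In its class the 48 steps computed alike have a median move of -5.9 kcal/mol; eight of ten are found in the span from -8.4 kcal/mol to -4.7 kcal/mol: this step lies at the upper edge of that span. The barrier at B3LYP-D3(BJ)/def2-SVP of a next step computed alike is estimated by its barrier at B3LYP/def2-SVP with the class's median added, give or take 2.5 kcal/mol: among the steps counted the allowance covered eight of ten or more. Left as they are, this step's two barriers are 4.7 kcal/mol apart; the sum comes to 4.8 kcal/mol with the median, 1.2 kcal/mol away: within the allowance. The 48 steps counted include this step.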